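Which bonds change, and between which labelled atoms, in the step `c1ccc(-[n:3]2[n:5][n:4][c:7](-c3ccoc3)[n:6]2)cc1>>c1ccc([N-:3][N+:6]#[C:7]c2ccoc2)cc1.[N:5]#[N:4]`?

A phenyl ring sits on N3, and a furan ring sits on C7, joined there through a furan carbon that has no bond to the furan oxygen. N6, the ring atom between N3 and C7, carries no substituent, and neither do N4 and N5. The step drawn here, read from left to right, is a loss of dinitrogen from a 2-substituted tetrazole to a nitrile imine.

The central ring of the reactant has five members: four nitrogens and one carbon. Read around this ring, the atoms run N3, N5, N4, C7, N6 and back to N3. N3 is bonded to N5, to N6 and to the phenyl ring; C7 is bonded to N4, to N6 and to the furan ring. The reactant is drawn with no formal charges.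

The product side holds two molecules. One is dinitrogen, made up of N5 and N4, with a triple bond drawn between them. The other is an open chain: the phenyl ring on N3, N3 joined to N6, N6 triply bonded to C7, and C7 bearing the furan ring. In this chain, N3 carries a formal negative charge and N6 a formal positive charge.

Two ring bonds are gone on the product side, C7-N4 and N3-N5. No bond joins atoms that were apart in the reactant: N5-N4 and C7-N6 are both ring bonds of the reactant, and each is drawn as a triple bond among the products.

Reaction energies are differences between the separate, relaxed molecules of the two sides; the comparison is of electronic energies in the gas phase; only the level of the energy changes: the geometries are those of B3LYP-D3(BJ)/def2-SVP. This step's reaction energy reads 18.1 kcal/mol at M06-2X/def2-TZVP and 22.2 kcal/mol at ωB97M-V/def2-TZVP; the shift is +4.1 kcal/mol. Within the class, over 274 counted steps, the median shift is +3.6 kcal/mol, with eight of ten between +3.0 kcal/mol and +5.4 kcal/mol; among those counted, this step lies inside that span. As to a further step of the class, its reaction energy at M06-2X/def2-TZVP plus 3.6 kcal/mol stands for the one at ωB97M-V/def2-TZVP, usually to within 1.8 kcal/mol (how far the span above reaches from its median); what the margin covers is the shift's spread among the counted steps, not the error of either level. Applied to this step, the rule turns 18.1 kcal/mol into 21.7 kcal/mol (plus 3.6 kcal/mol), where ωB97M-V/def2-TZVP gives 22.2 kcal/mol, a gap of 0.5 kcal/mol, inside the margin.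

How often such an estimate holds was counted on some computed cases of the class; for further cases it may hold less often.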